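In `C/[N+:5]([CH2-:8])=[CH:9]/[C:1](C)=[O:6].c1cncc([C:4]#[CH:3])c1>>C[N:5]1[CH2:8][C:4](c2cccnc2)=[CH:3][C@H:9]1[C:1](C)=[O:6]`, C9-C3 and C8-C4 have to be made, and no bond has to be broken. As drawn, from left to right, this step is a 1,3-dipolar cycloaddition of an azomethine ylide to an alkyne. The ylide has N5 at its centre: this atom carries the formal positive charge, a methyl group, a double bond to C9 and a single bond to C8. C8 is a methylene end with the formal negative charge. C9 bears one hydrogen and an acetyl group, whose carbonyl carbon is C1 and whose oxygen is O6. The alkyne partner is an ethynylpyridine. Its terminal carbon, C3, bears one hydrogen, and C4 is bonded to the pyridine ring at the ring carbon meta to the ring nitrogen. The two new bonds pair the ends of the two molecules in one specific way: the acetyl-bearing C9 joins the terminal C3, and the methylene end C8 joins C4, the carbon with the pyridine ring. The product is neutral and holds a new five-membered ring of N5, C8, C4, C3 and C9. C3-C4, a triple bond in the alkyne, is the double bond of this ring. N5 is an uncharged amine nitrogen with three single bonds, and C9 is a stereocentre, drawn as one configuration. On geometries from B3LYP-D3(BJ)/def2-SVP throughout: electronic energies in the gas phase, with barriers from the separated molecules. Between B3LYP-D3(BJ)/def2-SVP and B3LYP-D3(BJ)/def2-TZVP this step's barrier moves by +3.1 kcal/mol: from 2.3 kcal/mol to 5.4 kcal/mol. Computed alike, 209 steps of its class show a median move of +2.9 kcal/mol; eight of ten of those steps lie between +2.3 kcal/mol and +3.4 kcal/mol: this step lies inside that span. The class's median added to the barrier at B3LYP-D3(BJ)/def2-SVP estimates the barrier at B3LYP-D3(BJ)/def2-TZVP for a next step computed alike, 0.6 kcal/mol being the allowance: it held in eight of ten or more of these steps. With nothing added this step's barriers at B3LYP-D3(BJ)/def2-SVP and at B3LYP-D3(BJ)/def2-TZVP lie 3.1 kcal/mol apart; the median puts the sum at 5.2 kcal/mol, a distance of 0.2 kcal/mol: within the allowance. This step is itself among the 209 steps counted.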